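Question: for the hydrogen shift in `Nc1c[n:1][nH:4][cH:3]1>>NC1=[C-:3][NH2+:4][N:1]=C1`, how high is the barrier, and how much does the number move when the level of theory is changed?

Start with the structures as drawn. The reactant `Nc1c[n:1][nH:4][cH:3]1` is a five-membered ring with two adjacent nitrogen atoms, N1 and N4. N4 already carries one hydrogen and is bonded to the ring carbon C3. C3 carries H3 and has as its other ring neighbour the carbon that bears the amino group. N1 carries no hydrogen. In the product `NC1=[C-:3][NH2+:4][N:1]=C1` the hydrogen H3 has moved to the neighbouring atom: C3-H3 breaks and N4-H3 forms. N4 then holds two hydrogens and a formal positive charge, while C3 keeps no hydrogen and has a formal negative charge. The amino group stays where it was, next to the carbon that gives up its hydrogen.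

The hydrogen travels between two atoms that are directly bonded. At the saddle point the reacting atoms C3, N4 and H3 form a ring of three atoms.

Two things are open. How high is the climb to this saddle point? What does the product, with its two formal charges on adjacent atoms, cost against the reactant?

First the convention: energies are given in electronic energy at B3LYP-D3(BJ)/def2-SVP in the gas phase, unless something else is named, and a barrier is counted from the minimum at the reactant end of the path. The saddle point and the minima on both sides of it were optimised at that level, and every other level is a single point on those geometries.

At the level of the geometries the calculation gives an 87.4 kcal/mol barrier in electronic energy above the minimum at the reactant end of the path at B3LYP-D3(BJ)/def2-SVP in the gas phase. For the product it gives a reaction energy of 73.2 kcal/mol in electronic energy between the minima at the two ends of the path at B3LYP-D3(BJ)/def2-SVP in the gas phase.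

What does the dispersion term contribute? Taking it away, the calculation gives an 87.7 kcal/mol barrier in electronic energy above the minimum at the reactant end of the path at B3LYP/def2-SVP//B3LYP-D3(BJ)/def2-SVP in the gas phase. Put as a shift, at B3LYP-D3(BJ)/def2-SVP, in electronic energy, the D3(BJ) dispersion term moves the barrier, counted from the minimum at the reactant end of the path, by 0.3 kcal/mol, which counts as about the same. The product then comes with a reaction energy of 73.6 kcal/mol in electronic energy between the minima at the two ends of the path at B3LYP/def2-SVP//B3LYP-D3(BJ)/def2-SVP in the gas phase.

Next comes another functional with another basis set. Here the calculation gives an 84.9 kcal/mol barrier in electronic energy above the minimum at the reactant end of the path at M06-2X/def2-TZVP//B3LYP-D3(BJ)/def2-SVP in the gas phase. Against the level of the geometries, going from B3LYP-D3(BJ)/def2-SVP to M06-2X/def2-TZVP//B3LYP-D3(BJ)/def2-SVP, in electronic energy in the gas phase, lowers the barrier, counted from the minimum at the reactant end of the path, by 2.5 kcal/mol. The product comes with a reaction energy of 69.4 kcal/mol in electronic energy between the minima at the two ends of the path at M06-2X/def2-TZVP//B3LYP-D3(BJ)/def2-SVP in the gas phase.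

The third functional uses that same basis set. The calculation gives an 83.8 kcal/mol barrier in electronic energy above the minimum at the reactant end of the path at ωB97M-V/def2-TZVP//B3LYP-D3(BJ)/def2-SVP in the gas phase, and for the product a reaction energy of 67.6 kcal/mol in electronic energy between the minima at the two ends of the path at ωB97M-V/def2-TZVP//B3LYP-D3(BJ)/def2-SVP in the gas phase. As for the shift, going from B3LYP-D3(BJ)/def2-SVP to ωB97M-V/def2-TZVP//B3LYP-D3(BJ)/def2-SVP, in electronic energy in the gas phase, lowers the barrier, counted from the minimum at the reactant end of the path, by 3.7 kcal/mol.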